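What can be read off the drawing before any energy is asked for? The first member reacts as `C/[C:2](C1OCCO1)=[S+:7]\[O-:5].FC(F)(F)[C:4]#[CH:3]>>C[C@@:2]1(C2OCCO2)[S:7][O:5][C:4](C(F)(F)F)=[CH:3]1`. At C2, the carbon end of the carbon-sulfur-oxygen unit, sit a methyl group and the 1,3-dioxolan-2-yl ring. The second member, `C/[C:2](=[S+:7]\[O-:5])c1ccc(Cl)cc1`, carries the 4-chlorophenyl ring at that place. The partner is the same in both: `[CH:3]#[C:4]C(F)(F)F`, with the trifluoromethyl group on C4 and a hydrogen on C3. C2-C3 forms and O5-C4 forms, and a five-membered ring closes. The one change therefore stands directly on an atom that gains a bond.

What might a group in that position do to the barrier? The forecaster reasoned that the 4-chlorophenyl ring would conjugate with the carbon-sulfur double bond of the reactant. It reasoned that this conjugation would fade on the way to the transition state and would have to be paid back. The saturated acetal carbon of the 1,3-dioxolan-2-yl group should have no such conjugation to give up. The forecaster concluded that the 1,3-dioxolan-2-yl member would have the lower barrier, and it guessed a size for the gap.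

Unless something else is named, an energy here is an electronic energy at ωB97M-V/def2-TZVP on geometries from B3LYP-D3(BJ)/def2-SVP in the gas phase, and a barrier is counted from the separated molecules. Turning to the order of the two members: the blind forecast that the 1,3-dioxolan-2-yl member would have the lower barrier does not hold: the barrier in electronic energy above the separated molecules at ωB97M-V/def2-TZVP//B3LYP-D3(BJ)/def2-SVP in the gas phase for the 4-chlorophenyl member, 19.4 kcal/mol, is lower than that for the 1,3-dioxolan-2-yl member, 20.6 kcal/mol. The blind forecast of 2.0 kcal/mol for the gap by which the 1,3-dioxolan-2-yl member would lie below the other, both barriers taken in electronic energy above the separated molecules at ωB97M-V/def2-TZVP//B3LYP-D3(BJ)/def2-SVP in the gas phase, came out 3.2 kcal/mol too large. Stated as one difference, the barrier in electronic energy above the separated molecules at ωB97M-V/def2-TZVP//B3LYP-D3(BJ)/def2-SVP in the gas phase of the 4-chlorophenyl member lies 1.2 kcal/mol below that of the 1,3-dioxolan-2-yl member.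

What has to be known next is the state of the reacting atoms at the saddle point. Bond orders are Wiberg bond orders in the IAO basis and charges are IAO charges, at B3LYP-D3(BJ)/def2-SVP. For the position along the path, the transition state is early in both members.

The change sits on C2, so that atom is the place to look first. What charge does it carry? In the calculation, the charge on C2 at the transition state of the 1,3-dioxolan-2-yl member, -0.13 e, is more negative than that at the transition state of the 4-chlorophenyl member, -0.10 e.

How evenly do the two new bonds come on? Here the computed structures give an answer: the synchronicity at the transition state of the 4-chlorophenyl member, 0.95, is larger than that at the transition state of the 1,3-dioxolan-2-yl member, 0.89.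

Is anything else at the reacting atoms set apart? The two members are about the same in the mean share of their change in bond order that the two forming bonds have made, the charge on O5, the charge on C3 and the charge on C4, all at the transition state.

Where does the step end? The reaction energy in electronic energy between the separate, relaxed molecules of the two sides at ωB97M-V/def2-TZVP//B3LYP-D3(BJ)/def2-SVP in the gas phase for the 4-chlorophenyl member, -51.8 kcal/mol, is higher than that for the 1,3-dioxolan-2-yl member, -56.9 kcal/mol.

And the barriers at the level that supplied the geometries? The barrier in electronic energy above the separated molecules at B3LYP-D3(BJ)/def2-SVP in the gas phase for the 1,3-dioxolan-2-yl member, 10.7 kcal/mol, and that for the 4-chlorophenyl member, 10.4 kcal/mol, are about the same.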